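`CN(C)[C:6](=[CH2:3])[CH:7](N)[CH2:4][NH2:2]`

The reaction as drawn puts a dimethylamino group on C6 and a primary amino group on the neighbouring C7: `CN(C)[C:6](=[CH2:3])[CH:7](N)[CH2:4][NH2:2]>>CN(C)/[C:6]([CH3:3])=[CH:7]/N.[NH:2]=[CH2:4]`. In this step a carbon-hydrogen bond forms, a carbon-carbon bond breaks, a hydrogen-nitrogen bond breaks, a carbon-carbon single bond becomes a double bond, a carbon-nitrogen single bond becomes a double bond and a carbon-carbon double bond becomes a single bond; the steps of its class, steps that start from one molecule, taken from two public data sets and computed anew, all share this pattern of bonds between the same elements. The class takes in which changing bonds share an atom and leaves out all else in a structure; in size the members go up to 10 non-hydrogen atoms.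

What else stands at the reacting atoms of `[CH2:3]=[C:6]([CH:7](N)[CH2:4][NH2:2])N(C)C`? C6 is doubly bonded to the methylene end C3. C7 bears one hydrogen and is bonded to C4, a methylene carbon that carries the amino nitrogen N2. H2 is one of the two hydrogens on N2.

Which bonds change? H2 passes from N2 to C3: N2-H2 breaks and C3-H2 forms. C7-C4 breaks, and that cuts the molecule into two. C4-N2 rises to a double bond, C7-C6 rises to a double bond and C6-C3 drops to a single bond. At the saddle point the reacting atoms form a ring of six atoms.

What is new in the products? In `[CH3:3]/[C:6](=[CH:7]\N)N(C)C` C3 is a methyl carbon on C6, and C7, across the new double bond from C6, bears its amino group and one hydrogen. In `[CH2:4]=[NH:2]` C4 bears two hydrogens and N2 one, joined by their double bond.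

Geometries from B3LYP-D3(BJ)/def2-SVP; on them electronic energies in the gas phase, barriers from the minimum at the reactant end of the path.

The barrier of this step: 42.9 kcal/mol at B3LYP/def2-SVP; 42.4 kcal/mol at B3LYP-D3(BJ)/def2-SVP; the move, -0.5 kcal/mol. Over 62 steps of the class, computed alike, that change has a median of -0.8 kcal/mol; its middle eight tenths run from -1.5 kcal/mol to -0.2 kcal/mol: this step lies inside that span. What carries over to a next step computed alike is the barrier at B3LYP/def2-SVP plus the class's median, with an allowance of 0.7 kcal/mol, as an estimate of the barrier at B3LYP-D3(BJ)/def2-SVP: in the class itself that held for eight of ten or more of the steps. This step's own barriers, 42.9 kcal/mol at B3LYP/def2-SVP and 42.4 kcal/mol at B3LYP-D3(BJ)/def2-SVP, differ by 0.5 kcal/mol; with the median added the sum reads 42.1 kcal/mol and misses by 0.3 kcal/mol: within the allowance. The 62 steps counted include this step.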